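The bonds to make and break come straight from the drawing: `CCc1nc(C)c(C(=O)Nc2ccc(-c3ccc([C@]45CC[C@]([CH2:7])(CC4)OC5)cc3)cc2)o1.COC(=O)[CH:9]=[CH2:5]>>CCc1nc(C)c(C(=O)Nc2ccc(-c3ccc([C@]45CC[C@]([CH2:7][CH2:5][CH:9]C(=O)OC)(CC4)OC5)cc3)cc2)o1`. C7-C5 forms, and it is the one new bond. C5-C9 becomes single. Nothing is drawn as breaking. The step is an attack of a carbon radical on an alkene with an acceptor group.

Now the groups on those atoms. In the substrate, C7 is a methylene end carrying the unpaired electron, and it hangs on a ring carbon that also holds the ring oxygen. The two benzene rings, the amide and the oxazole ring are the same on both sides of the arrow. In the methyl acrylate, C5 is the bare end of the alkene, with two hydrogens, and C9 carries one hydrogen and the ester group. In the product the unpaired electron stands on C9, right beside that ester group, and the new chain runs from the ring carbon through C7 and C5 to C9.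

How far apart are C7 and C5 at the saddle, and how much has C5-C9 stretched there? The saddle point has a C7-C5 distance of 2.33 Å at the saddle point beside C5-C9 at 1.35 Å in the transition structure. For scale, the alkene bond as drawn has C5-C9 measuring 1.33 Å at the reactant end. The two bonds of the new chain come to a C7-C5 distance of 1.54 Å at the end of the path and a C5-C9 distance of 1.48 Å at the product end of the path.

How high is the barrier to that geometry, and where does the step finish? For the energies, gas-phase electronic energy is meant, measured from the complex of both partners. Both geometries and energies were computed with a neural network potential named OrbMol v2. The step needs a 9.1 kcal/mol barrier. It closes with a reaction energy that comes to -26.0 kcal/mol between the two end minima. Just one starting arrangement and conformer of the partners was followed. The potential stands in for ωB97M-V with def2-TZVPD.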